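`[N-:3]=[N+:6]=[O:5].CCOC(=O)[C:4]1=[CH:7]CCCC1>>CCOC(=O)[C@@:4]12CCCC[C@@H:7]1[N:3]=[N:6][O:5]2`

`[N-:3]=[N+:6]=[O:5].CC[C:4]1=[CH:7]CCCC1>>CC[C@:4]12CCCC[C@H:7]1[N:3]=[N:6][O:5]2`

Each of the two reactions drawn here, read from left to right, is a 1,3-dipolar cycloaddition of nitrous oxide to an alkene.

The ethoxycarbonyl member and the ethyl member share one partner, nitrous oxide, an unbranched chain of three atoms with N6 in the centre, a formal negative charge on N3 and a formal positive charge on N6. Both alkenes are built on a six-membered carbon ring that holds the double bond C4-C7 and four methylene groups; C7 carries one hydrogen. In both reactions two bonds form: O5-C4 and N3-C7. O5-N6 drops to a single bond and C4-C7 drops to a single bond; the atoms of each stay joined, and no bond is drawn as breaking. The one change between the reactions is the group on C4. In the ethoxycarbonyl member, C4 bears an ethyl ester group, attached through its carbonyl carbon; in the ethyl member, C4 bears a two-carbon chain. This group sits directly on an atom that gains a bond, and its own bonds stay as drawn. Each product is a fused bicycle: a five-membered ring runs through C4, O5, N6, N3 and C7, holds a nitrogen-nitrogen double bond, and shares C4-C7 with the six-membered carbon ring. In each product, C4 keeps its group and C7 its hydrogen.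

No lower barrier is named where the two lie within 1.0 kcal/mol; the numbers compared are electronic energies at B3LYP-D3(BJ)/def2-SVP; both media use one set of geometries, optimised in the gas phase; a barrier means, for both members, the height above the separated molecules. The ethoxycarbonyl member's barrier stands at 25.3 kcal/mol and the ethyl member's at 23.2 kcal/mol in the gas phase: the two lie 2.1 kcal/mol apart, and the ethyl member has the lower barrier. For the ethoxycarbonyl member the barrier in a conductor-like polarizable continuum model of toluene is 25.7 kcal/mol, for the ethyl member it is 23.1 kcal/mol; the gap is 2.6 kcal/mol, and the lower barrier is the ethyl member's. From the gas phase to the conductor-like model of toluene the ethoxycarbonyl member's barrier moves by +0.4 kcal/mol and the ethyl member's by -0.1 kcal/mol; the gap, the ethyl member's barrier less the ethoxycarbonyl member's, goes from -2.1 kcal/mol to -2.6 kcal/mol: a move of 0.5 kcal/mol. Over 214 counted pairs, made of 201 reactions of this class, the median size of a barrier's move is 0.2 kcal/mol, that of a gap's move 0.2 kcal/mol; 0.5 kcal/mol or less is the move of eight gaps in ten; counted over the 120 pairs whose gap is called in the gas phase: the same order in the conductor-like model of toluene in 114, the other order in none, too close to call in 6; the count takes in this pair too. With a further pair of the class in view, the gap in the conductor-like model of toluene is usually found within 0.5 kcal/mol of the gap in the gas phase; a single barrier moves no further here than a gap: 0.2 kcal/mol in the median against 0.2 kcal/mol; the 0.5 kcal/mol comes from the spread of the gaps' moves and says nothing of the error of the continuum model. Worked on this pair: a move of 0.5 kcal/mol, within the allowance of 0.5 kcal/mol; the pair's order holds: the ethyl member has the lower barrier in the gas phase and in the conductor-like model of toluene.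

How often such an estimate holds was counted on some computed cases of the class; for further cases it may hold less often.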